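In the ylide `[CH2-:8]/[N+:9](C)=[CH:4]\c1ccccc1` the positively charged nitrogen N9 bears a methyl group and lies between two carbon ends: the methylene carbon C8, drawn with the negative charge, and C4, which carries the phenyl ring. In the alkyne `[CH:3]#[C:6]C(C)=O` the terminal carbon C3 bears a hydrogen atom, and C6 is joined to the acetyl group. C4-C6 forms and C8-C3 forms, so a five-membered ring closes to give `CC(=O)C1=CCN(C)[C@H]1c1ccccc1`; in it the acetyl-bearing carbon stands next to the phenyl-bearing one. At the transition state the reacting atoms form a ring of five atoms.

The forecaster reasoned that the filled orbital of the ylide and the empty orbital of the ynone pair well, and that the ketone helps the alkyne along. It expected the phenyl group to stabilise the ylide and so to add something to the climb. The barrier should therefore stay positive. For the reaction energy the forecaster argued that two pi bonds become two sigma bonds. It thought that a charged ylide and a triple bond are both energy-rich starting points, and that the product would profit from the ring double bond standing next to the ketone.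

A convention comes before any energy: energies are given in electronic energy at ωB97M-V/def2-TZVP//B3LYP-D3(BJ)/def2-SVP in the gas phase, unless something else is named, and a barrier is counted from the separated molecules. For the saddle point the calculation finds a barrier in electronic energy above the separated molecules at ωB97M-V/def2-TZVP//B3LYP-D3(BJ)/def2-SVP in the gas phase that comes to -6.6 kcal/mol. The blind forecast of 8.0 kcal/mol for the barrier in electronic energy above the separated molecules at ωB97M-V/def2-TZVP//B3LYP-D3(BJ)/def2-SVP in the gas phase was 14.6 kcal/mol too high. Across the whole step the computed result is a -89.9 kcal/mol reaction energy in electronic energy between the separate, relaxed molecules of the two sides at ωB97M-V/def2-TZVP//B3LYP-D3(BJ)/def2-SVP in the gas phase. On this second quantity, the blind forecast of -60.0 kcal/mol for the reaction energy in electronic energy between the separate, relaxed molecules of the two sides at ωB97M-V/def2-TZVP//B3LYP-D3(BJ)/def2-SVP in the gas phase was 29.9 kcal/mol too high.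

From where is the barrier counted? With another starting point the same saddle point has a barrier in electronic energy above the complex of the two partners at ωB97M-V/def2-TZVP//B3LYP-D3(BJ)/def2-SVP in the gas phase that comes to 3.4 kcal/mol. At the level of the geometry, counted from the complex of the two partners the barrier in electronic energy at B3LYP-D3(BJ)/def2-SVP in the gas phase is 13.3 kcal/mol higher than counted from the separated molecules. The depth of the complex is no sharp number here: in a double-zeta basis close partners borrow each other's basis functions, and that lowers both the complex and the transition state by a few kcal/mol against the separated molecules.

Next comes the level of theory: on the geometries optimised at B3LYP-D3(BJ)/def2-SVP, the saddle point's and those of the minima on both sides, the barrier in electronic energy above the separated molecules in the gas phase comes to -11.5 kcal/mol at B3LYP-D3(BJ)/def2-SVP, -9.3 kcal/mol at PBE0-D3(BJ)/def2-TZVP, -6.0 kcal/mol at ωB97X-D/def2-TZVP and -6.6 kcal/mol at ωB97M-V/def2-TZVP. Against the geometry's own level, going from B3LYP-D3(BJ)/def2-SVP to PBE0-D3(BJ)/def2-TZVP//B3LYP-D3(BJ)/def2-SVP, in electronic energy in the gas phase, raises the barrier, counted from the separated molecules, by 2.2 kcal/mol. Likewise, going from B3LYP-D3(BJ)/def2-SVP to ωB97X-D/def2-TZVP//B3LYP-D3(BJ)/def2-SVP, in electronic energy in the gas phase, raises the barrier, counted from the separated molecules, by 5.5 kcal/mol. The medium stands at the end: going from the gas phase to a conductor-like polarizable continuum model of toluene at B3LYP-D3(BJ)/def2-SVP, in electronic energy, moves the barrier, counted from the separated molecules, by 0.7 kcal/mol, which counts as about the same. For the other continuum, going from the gas phase to a conductor-like polarizable continuum model of acetonitrile at B3LYP-D3(BJ)/def2-SVP, in electronic energy, raises the barrier, counted from the separated molecules, by 1.2 kcal/mol.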